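What did the forecaster look at first on seeing `C1CC[CH:3]=[N+:7]([O-:9])C1.CO[C:1]#[C:8]C>>CO[C:1]1=[C:8](C)[C@H:3]2CCCC[N:7]2[O:9]1`?

As drawn, from left to right, this step is a 1,3-dipolar cycloaddition of a nitrone to an alkyne. Partner A is `[O-:9][N+:7]1=[CH:3]CCCC1`, which bears C3, N7 and O9, and partner B is `C[C:8]#[C:1]OC`, which bears C1 and C8.

C3 is the ring carbon joined to N7 by the double bond, and it carries one hydrogen. N7 bears the formal positive charge, and O9 bears the formal negative charge. The six-membered ring is completed by four methylene carbons. In partner B, C1 carries the methoxy group and C8 the methyl group, and these two carbons are joined by a triple bond. C3-C8 forms and O9-C1 forms, so a new ring of five atoms closes: O9, C1, C8, C3 and N7. C3-N7 drops to a single bond, and the triple bond between C1 and C8 ends up as a double bond.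

The forecaster reasoned that the methoxy group would push electron density onto C8 and that C3 would be the electrophilic end of the nitrone. It expected C3-C8 to be the shorter of the two forming contacts at the transition state, with O9-C1 stretched out. The forecaster argued that a nitrone should be a reactive partner and that the alkyne should suit its electrophilic carbon. The methyl and methoxy groups were thought to be small enough to stand in the way very little. The ring was thought to lock the nitrone in a geometry suited to addition. The forecaster inferred a barrier figure from these points. The transition state was expected to lie early on the path, since the addition should release a great deal of energy.

Now the saddle point itself. The optimised structure has a C3-C8 distance of 2.24 Å at the transition state. The forecast of 2.15 Å for C3-C8 proved 0.09 Å too short, which counts as a hit. The second new contact sits at an O9-C1 distance of 2.12 Å. The forecast of 2.45 Å for O9-C1 proved 0.33 Å too long. For scale, the closed ring has a C3-C8 distance of 1.51 Å at the product end of the path and an O9-C1 distance of 1.37 Å.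

Distance is one measure, and the bonding itself is another. Bond orders are Wiberg bond orders in the IAO basis and charges are IAO charges, at B3LYP-D3(BJ)/def2-SVP. The bond order of C3-C8 at the transition state, 0.32, and that of O9-C1, 0.29, are about the same. The two forming bonds have made 30% of their change in bond order on average at the transition state, and the pair shows a synchronicity of 0.95 at the transition state. The three bonds of the old framework stand at a C3-N7 bond order of 1.39 at the transition state, a C8-C1 bond order of 2.32 and an O9-N7 bond order of 1.19. The path has a single stage. On where the saddle point lies along that path, the blind forecast that the transition state would be early holds: the saddle point is early.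

Next comes the charge passing between the two molecules. Partner A has given up 0.03 e of charge at the transition state, and partner B has taken up 0.03 e of charge at the transition state. Among the frontier orbitals, the gap from the HOMO of partner B to the LUMO of partner A at B3LYP-D3(BJ)/def2-SVP, 5.7 eV, is smaller than the gap from the HOMO of partner A to the LUMO of partner B at B3LYP-D3(BJ)/def2-SVP, 7.1 eV.

That leaves the energy. Energies are given in electronic energy at ωB97M-V/def2-TZVP//B3LYP-D3(BJ)/def2-SVP in the gas phase and a barrier is counted from the separated molecules, unless something else is named. The whole step comes to a -57.7 kcal/mol reaction energy at ωB97M-V/def2-TZVP//B3LYP-D3(BJ)/def2-SVP in the gas phase, in electronic energy, between the separate, relaxed molecules of the two sides. The climb can be split into what each partner pays to change shape and what the two regain from each other. The 12.0 kcal/mol of electronic energy to distort partner A, the 15.6 kcal/mol of electronic energy to distort partner B and the electronic interaction energy of -19.6 kcal/mol between them add up to the barrier of 8.0 kcal/mol in electronic energy above the separated molecules at B3LYP-D3(BJ)/def2-SVP in the gas phase. For the barrier itself, the calculation gives a barrier of 12.9 kcal/mol at ωB97M-V/def2-TZVP//B3LYP-D3(BJ)/def2-SVP in the gas phase, in electronic energy, above the separated molecules. The blind forecast of 14.0 kcal/mol for the barrier in electronic energy above the separated molecules at ωB97M-V/def2-TZVP//B3LYP-D3(BJ)/def2-SVP in the gas phase proved 1.1 kcal/mol too high, which counts as a hit.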